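The question is how high the barrier of this step is, and on what the quoted number depends. We ran OrbMol v2, a neural network potential.

In the substrate `C[C@@]12OC(=O)[C@]1([C@@H](O)C1CCCCC1)NC(=O)[C@@H]2C[CH:2]=[O:6]` the aldehyde carbon C2 bears O6 and one hydrogen, and a methylene group joins it to a lactam ring. In the cyclohexanone proline enamine `O=[C:1]([C@H]1CCC[N:4]1[C:8]1=[CH:7]CCCC1)[OH:9]` C7 and C8 are the two carbons of the ring double bond. C8 carries N4, the nitrogen of the proline ring, and the ring carbon next to N4 bears the carboxylic acid with C1, O9 and H9. The product is drawn as `C[C@@]12OC(=O)[C@]1([C@@H](O)C1CCCCC1)NC(=O)[C@@H]2C[C@@H:2]([OH:6])[C@H:7]1CCCC/[C:8]1=[N+:4]1/CCC[C@@H]1[C:1](=O)[O-:9]`, with a positive charge on N4 and a negative charge on O9.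

This is an addition of a proline enamine to an aldehyde.

Between the two sides C2-C7 forms, O6-H9 forms and H9-O9 breaks. C8-C7 drops to a single bond, C2-O6 drops to a single bond and N4-C8 rises to a double bond.

From the structures alone a forecaster reasoned that the acid proton would strongly activate the carbonyl of an accessible aldehyde. It reasoned that the gas phase would penalise charge separation at the saddle point. The forecaster expected the charge to stay tightly paired in a cyclic arrangement. It thought that attraction between the two partners would offset much of the climb to the saddle point. The forecaster concluded that the saddle point should lie slightly above the separated molecules.

For the reaction energy the forecaster reasoned that a new carbon-carbon single bond would be a favourable exchange for the carbonyl double bond. It expected a cost for turning the neutral acid into a charged pair without solvent. It thought that contact between iminium and carboxylate would recover much of that cost. The forecaster judged that association in the product would help and that the step should be moderately downhill.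

For the energies, the measure is electronic energy in the gas phase, the zero the separated molecules, unless said otherwise.

At the saddle point the calculation finds a -3.1 kcal/mol barrier, in electronic energy, above the separated molecules. Only one starting conformer was followed. The blind forecast of 6.0 kcal/mol for the barrier in electronic energy above the separated molecules was 9.1 kcal/mol too high. A class correction from DFT has the saddle point lowered by three tenths of a kcal/mol.

The answer now moves from bare electronic energy to free energy. The treatment of low modes after Grimme gives each vibration an entropy between that of a harmonic oscillator and that of a free rotor, nearer the rotor the softer the vibration, while zero-point energy and enthalpy stay harmonic. With that treatment the saddle point has a 13.7 kcal/mol barrier, in free energy (Grimme, 1 atm), above the separated molecules. A change of standard state brings an 11.8 kcal/mol barrier, in free energy (Grimme, 1 M), above the separated molecules.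

The last variable is the zero of the count. Counted from the complex of the two partners the barrier in electronic energy is 11.9 kcal/mol higher than counted from the separated molecules. The saddle point then shows an 8.8 kcal/mol barrier, in electronic energy, above the complex of the two partners. Beside it stands a 10.3 kcal/mol barrier, in free energy (Grimme, 1 atm), above the complex of the two partners.

The minus sign means that the saddle point lies below the separated molecules, which first bind to the complex.

The step leads to the product with a -5.0 kcal/mol reaction energy, in electronic energy, between the minima at the two ends of the path. A second count shows a -16.9 kcal/mol reaction energy, in electronic energy, between the separate, relaxed molecules of the two sides. The blind forecast of -8.0 kcal/mol for the reaction energy in electronic energy between the separate, relaxed molecules of the two sides was 8.9 kcal/mol too high. The potential was trained on ωB97M-V/def2-TZVPD.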